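What does it take for an open chain of three atoms to close on itself? The reaction as drawn is `CC(C)C1(C)C[C:3](=[O+:6][O-:1])C1>>CC(C)[C@]1(C)C[C@@:3]2(C1)[O:6][O:1]2`. As drawn, from left to right, this step is a closure of a carbonyl oxide to a dioxirane.

The reactant holds a four-membered carbon ring. C3 is a member of this ring, and the ring carbon opposite it bears a methyl group and an isopropyl group. Outside the ring, C3 carries a double bond to O6, which has a formal positive charge, and O6 carries O1, which has a formal negative charge. In the product, a three-membered ring of one carbon and two oxygens shares its carbon with the four-membered ring, and neither formal charge remains. One bond forms, C3-O1, as O1 closes onto C3. In the same step, C3-O6 drops to a single bond.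

The bond orders are of Wiberg's kind, in the IAO basis and the charges are IAO charges, at B3LYP-D3(BJ)/def2-SVP. How long is the new bond at the saddle point, how far has it come, and how much double-bond character does C3-O6 still have? The saddle point carries a single imaginary frequency of 448i cm-1. The optimised structure there has C3-O1 measuring 1.97 Å at the transition state, and the closed ring has C3-O1 measuring 1.39 Å at the product end of the path. At the saddle point the calculation finds a bond order of 0.37 for C3-O1 at the transition state and a bond order of 1.37 for C3-O6. C3-O1 stands at 12% of its change in bond order. The transition state is early, and along the path the bonds change in one stage.

Which way does charge run between the two atoms that are joining? The starting structure has C3 with a charge of 0.31 e at the reactant end of the path and O1 with a charge of -0.46 e. The saddle point then has C3 with a charge of 0.43 e at the transition state and O1 with a charge of -0.43 e.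

How high is the climb to this point, and where does the step end? Here the level is ωB97M-V/def2-TZVP//B3LYP-D3(BJ)/def2-SVP in the gas phase, energies are told in free energy (harmonic, 1 M) and a barrier is measured from the reactant at its lowest located minimum, save where something else is named. The calculation gives a barrier that comes to 17.2 kcal/mol in free energy (harmonic, 1 M) above the reactant at its lowest located minimum at ωB97M-V/def2-TZVP//B3LYP-D3(BJ)/def2-SVP in the gas phase. Does a continuum medium alter the climb? At B3LYP-D3(BJ)/def2-SVP, in electronic energy, the SMD (solvation model based on density) continuum model of acetonitrile in place of the gas phase moves the barrier, counted from the reactant at its lowest located minimum, by 0.1 kcal/mol: the two values count as about the same. The step ends with a reaction energy that comes to -23.9 kcal/mol in free energy (harmonic, 1 M) between the reactant and the product, each at its lowest located minimum at ωB97M-V/def2-TZVP//B3LYP-D3(BJ)/def2-SVP in the gas phase.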